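The forecaster could see the two drawn molecules, the product, the list of bonds that change, and the note that the six reacting atoms close into a ring in an endo, s-cis arrangement. It could see no energy, no distance and no bond order. The whole reaction reads `N#C[c:1]1[cH:9][cH:4]o[cH:5]1.NC(=O)[CH:8]=[CH2:2]>>N#C[C:1]1=[CH:9][C@@H:4]2O[C@H:5]1[C@H:8](C(N)=O)[CH2:2]2`, and partner A is `N#C[c:1]1[cH:9][cH:4]o[cH:5]1`, which bears C1, C4, C5 and C9, and partner B is `[CH2:2]=[CH:8]C(N)=O`, which bears C2 and C8. Partner A is a five-membered ring with one oxygen; C4 and C5 are the two carbons next to that oxygen, and C1 carries the cyano group. Partner B is a carbon-carbon double bond with a methylene end, C2, and an amide group on C8. On the way to the product C4-C2 forms and C5-C8 forms, and the ring oxygen ends up as a bridge across a new six-membered ring.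

The forecaster reasoned that this should be a weak pairing of diene and dienophile. It thought that the cyano group would pull density out of the ring and make partner A a poorer donor. The amide was thought to be a mild acceptor that should help partner B less than an ester or a nitrile would. The forecaster argued that the ring would also have to give up its cyclic stabilisation, so the barrier should lie above that of an activated diene.

On the geometry the forecaster expected two unequal new bonds. It reasoned that C2 should be the more electron-poor and more open end of the double bond, so C4-C2 should be the tighter contact. It expected C5-C8 to stay longer, since C8 carries the amide and C5 would be flanked by the oxygen and by C1. The forecaster judged that the transition state should be central, because it expected a good deal of bonding to be in place already and the barrier to be fairly high.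

Now the calculated geometry. The optimised saddle point has C4-C2 measuring 2.00 Å at the transition state; the forecast of 2.15 Å for C4-C2 came out 0.15 Å too long, which counts as a hit. The other contact is next, with C5-C8 measuring 2.25 Å. For this second distance, the forecast of 2.45 Å for C5-C8 came out 0.20 Å too long.

How far have the two bonds come? A word on terms: by bond order is meant the Wiberg bond order in the IAO basis, by charge the IAO charge, at B3LYP-D3(BJ)/def2-SVP. In the calculation C4-C2 stands at 52% of its change in bond order at the transition state, and C5-C8 stands at 39% of its change in bond order. On average the two forming bonds stand at 46% of their change in bond order. The blind forecast that the transition state would be central holds: this is a central transition state.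

That leaves the height of the climb. On conventions, what follows is electronic energy at ωB97M-V/def2-TZVP on geometries from B3LYP-D3(BJ)/def2-SVP in the gas phase wherever nothing else is named, with each barrier counted from the separated molecules. Bending the two molecules into shape has its price: the calculation finds 22.8 kcal/mol of electronic energy to distort partner A into its transition-state shape at B3LYP-D3(BJ)/def2-SVP in the gas phase. Its counterpart needs 12.5 kcal/mol of electronic energy to distort partner B into its transition-state shape at B3LYP-D3(BJ)/def2-SVP in the gas phase. Against these stands an electronic interaction energy of -20.4 kcal/mol between the two distorted partners at the transition state at B3LYP-D3(BJ)/def2-SVP in the gas phase. On the geometry method itself the result is a barrier in electronic energy above the separated molecules at B3LYP-D3(BJ)/def2-SVP in the gas phase that comes to 14.8 kcal/mol. The refined single-point energy gives a barrier in electronic energy above the separated molecules at ωB97M-V/def2-TZVP//B3LYP-D3(BJ)/def2-SVP in the gas phase that comes to 18.6 kcal/mol. As to that figure, the blind forecast of 23.0 kcal/mol for the barrier in electronic energy above the separated molecules at ωB97M-V/def2-TZVP//B3LYP-D3(BJ)/def2-SVP in the gas phase came out 4.4 kcal/mol too high.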